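`COC(=O)C[N:9]=[N+:2]=[N-:7].FC(F)(F)C[C:5]#[CH:8]`

Which bonds does the step below make, and how does this step stand in its class?

The reacting nitrogen N9 of `COC(=O)C[N:9]=[N+:2]=[N-:7]` carries a methylene group, and that methylene is bonded to the carbonyl carbon of a methyl ester. The reacting carbon C5 of `FC(F)(F)C[C:5]#[CH:8]` carries a methylene group bonded to a trifluoromethyl group, and the reacting carbon C8 carries one hydrogen. The product drawn from these two molecules is `COC(=O)C[n:9]1[n:2][n:7][c:5](CC(F)(F)F)[cH:8]1`. As drawn, from left to right, this step is a 1,3-dipolar cycloaddition of an azide to an alkyne.

The azide is a chain of three nitrogens, N9, N2 and N7, in which N2 bears a formal positive charge and the end atom N7 a formal negative charge. The alkyne has its triple bond between C5 and C8, and C8 stands at the end of the carbon chain. The product is one molecule with a five-membered ring of N9, N2, N7, C5 and C8, drawn with no formal charges. Two bonds are new on the product side. N9-C8 forms between the substituted end of the azide and the hydrogen-bearing carbon of the alkyne. N7-C5 forms between the unsubstituted end of the azide and the alkyne carbon that bears the side chain. No atom leaves either molecule, and no bond breaks as drawn; the triple bond C8-C5 stands in the product as a bond of the ring. The ester side chain sits on N9 and the trifluoromethyl side chain on C5, with C8 and its hydrogen between them in the ring.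

One set of geometries, optimised at B3LYP-D3(BJ)/def2-SVP, serves both levels; by reaction energy is meant the difference between the separate, relaxed molecules of the two sides; the comparison is of electronic energies in the gas phase. For this step the calculation gives a reaction energy of -77.5 kcal/mol at B3LYP-D3(BJ)/def2-SVP and of -69.0 kcal/mol at B3LYP-D3(BJ)/def2-TZVP: the reaction energy shifts by +8.5 kcal/mol. Within the class, over 427 counted steps, the same change of level shifts the reaction energy by +8.2 kcal/mol in the median, by +7.1 kcal/mol to +9.3 kcal/mol in eight of ten; this step, one of those counted, lies inside that span. For a further step in this class, add 8.2 kcal/mol to the value at B3LYP-D3(BJ)/def2-SVP, and the result estimates its reaction energy at B3LYP-D3(BJ)/def2-TZVP, with a margin of 1.1 kcal/mol, that span's farthest reach from its median; it is the shift's spread that the margin measures: how near either level comes to the true value is another matter. Applied to this step, the rule turns -77.5 kcal/mol into -69.3 kcal/mol (plus 8.2 kcal/mol), where B3LYP-D3(BJ)/def2-TZVP gives -69.0 kcal/mol, 0.3 kcal/mol away, inside the margin.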